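Which groups sit on the reacting atoms in `CN(C)C(=O)[C:6]#[C:3][CH2:4][O:5][CH:9]=[CH2:1]>>CN(C)C(=O)[C:6]([CH2:1][CH:9]=[O:5])=[C:3]=[CH2:4]`? The dimethylamide group sits on C6, one end of the triple bond C3-C6. The other end, C3, is joined to the methylene carbon C4, and C4 carries the ether oxygen O5. O5 is also joined to C9, a carbon with one hydrogen, and C9 is double-bonded to the methylene end C1.

As drawn, from left to right, this step is a propargyl Claisen-type [3,3]-sigmatropic rearrangement to an allene.

What is each molecule? The reactant is at once a vinyl ether and an alkynyl amide. The product is an allene with C3 as its central carbon and C4 as its methylene end. Its other end, C6, bears the amide and a two-carbon arm, C1 then C9, that ends in an aldehyde with O5 as its oxygen.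

Which bonds differ between the two sides? C1-C6 is the new bond, and O5-C4 is lost. In the same step, C9-O5 rises to a double bond, C4-C3 rises to a double bond, C1-C9 drops to a single bond, and the triple bond C3-C6 drops to a double bond.

What shape do the reacting atoms take at the transition state? They form a ring of six atoms.

The two levels differ in how the energy is computed, not in the structures: the geometries are those of B3LYP-D3(BJ)/def2-SVP; each reaction energy is taken between the reactant and the product, each at its lowest located minimum; all energies are electronic energies in the gas phase.

This step's reaction energy is -21.3 kcal/mol at M06-2X/def2-TZVP and -24.4 kcal/mol at ωB97M-V/def2-TZVP; that is a shift of -3.1 kcal/mol.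

Within the class, over 197 counted steps, the median shift is -3.1 kcal/mol, with eight of ten between -3.8 kcal/mol and -2.7 kcal/mol; among those counted, this step lies inside that span.

As to a further step of the class, the reaction energy at ωB97M-V/def2-TZVP is estimated as the one at M06-2X/def2-TZVP less 3.1 kcal/mol, with a margin of 0.7 kcal/mol, that span's farthest reach from its median; that margin is on the change of level alone.

On this step -21.3 kcal/mol less 3.1 kcal/mol gives -24.4 kcal/mol, which is the value computed at ωB97M-V/def2-TZVP to the tenth.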